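What is the barrier of this step in each of two calculations on one set of geometries, where does the gap between them stand in the step's class, and what allowance does a next step of the class need? In the reaction `C[C:7](O)([CH3:4])[C@@H:9](C)[O:1]O>>C[C@@:7](O)([O:1]O)[CH:9](C)[CH3:4]`, the reactant carries on C9 a hydrogen, a methyl group and a hydroperoxy group bound through O1, and on the neighbouring C7 a hydroxyl group and two methyl groups, one of which is labelled C4. What changes in this step is this: a carbon-carbon bond forms, a carbon-oxygen bond forms, a carbon-carbon bond breaks and a carbon-oxygen bond breaks; the class of this step holds steps that start from one molecule, taken from two public data sets and computed anew, that share one pattern of such changes with it. The sorting looks at the changing bonds and at which of them share an atom, at nothing beyond in the molecule; the members hold up to 10 non-hydrogen atoms. The four substituents on C9 differ, and C9 is drawn as a stereocentre; C7, with its two methyl groups, has no stereo mark. The two reacting carbons stay bonded to each other and trade one group each. The methyl carbon C4 is lost from C7 as C7-C4 breaks, and it is bound to C9 as the new bond C9-C4 forms; O1 passes the other way, as C9-O1 breaks and the new bond C7-O1 forms. At the saddle point, C7, C9, C4 and O1 form a ring of four atoms. The product is an isomer of the reactant in which C7 bears the hydroperoxy group beside its hydroxyl group and is the drawn stereocentre, while C9, with two methyl groups and a hydrogen, has become the centre of an isopropyl group. Counted from the minimum at the reactant end of the path: electronic energies, gas phase, geometries from B3LYP-D3(BJ)/def2-SVP throughout. At B3LYP/def2-SVP this step's barrier is 81.2 kcal/mol, at B3LYP-D3(BJ)/def2-SVP 80.6 kcal/mol: a move by -0.6 kcal/mol. In its class, 95 steps computed alike, the same change comes to -0.6 kcal/mol in the median and to between -1.2 kcal/mol and 0.0 kcal/mol in eight of ten: this step lies inside that span. For a next step computed alike expect the barrier at B3LYP-D3(BJ)/def2-SVP within 0.6 kcal/mol of its barrier at B3LYP/def2-SVP plus the class's median: of the steps counted, eight of ten or more bear that out. If nothing is added, this step's barrier at B3LYP/def2-SVP is 0.6 kcal/mol off the one at B3LYP-D3(BJ)/def2-SVP; once the median is added the distance is 0.0 kcal/mol (the sum: 80.6 kcal/mol): within the allowance. The 95 steps counted include this step.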